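In `C[C:6]([CH3:8])=[CH:7][C-:5](C)[N+:1]#[C:2]c1ccoc1>>C[C:6](=[CH2:8])/[CH:7]=[C:5](C)\[N:1]=[CH:2]\c1ccoc1` the bond to make is H8-C2 and the bond to break is H8-C8. The step drawn here, read from left to right, is a [1,6] shift of hydrogen from a methyl group, cis to the dipole on the far carbon of the vinyl group, to the nitrile carbon of a C-vinyl nitrile ylide, giving a 2-azatriene. Look at the drawing and follow the hydrogen: H8 sits on the methyl carbon C8, which hangs on C6, and it ends up on C2, the carbon that carries the furan ring. Between those two carbons lies a chain of atoms: C6, C7, C5 and N1. Nothing comes in from outside, since one molecule goes in and one comes out with the same atoms. The bonds along the chain have to reshuffle as well: C8-C6 rises to a double bond, C6-C7 drops to a single bond, C7-C5 rises to a double bond and N1-C2 drops from a triple to a double bond. The reactant is drawn with a plus charge on N1 and a minus charge on C5, and the product is drawn with no formal charges at all.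

Two things are open for anyone planning around this step. How high is the barrier to moving H8 across? And how far does that number differ from one level of theory to the next?

The saddle point and the minima on both sides were optimised at B3LYP-D3(BJ)/def2-SVP, and every other level here is a single point on those structures. The level is B3LYP-D3(BJ)/def2-SVP in the gas phase, the energies are given in electronic energy and a barrier is counted from the reactant at its lowest located minimum, unless something else is named. The calculation gives the step an 11.9 kcal/mol barrier in electronic energy above the reactant at its lowest located minimum at B3LYP-D3(BJ)/def2-SVP in the gas phase. From start to finish, the step comes with a reaction energy that comes to -23.8 kcal/mol in electronic energy between the reactant and the product, each at its lowest located minimum at B3LYP-D3(BJ)/def2-SVP in the gas phase.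

Now take the dispersion term away and keep the basis set and the structures. The step then carries a 12.6 kcal/mol barrier in electronic energy above the reactant at its lowest located minimum at B3LYP/def2-SVP//B3LYP-D3(BJ)/def2-SVP in the gas phase. Its balance from start to finish is a reaction energy that comes to -23.5 kcal/mol in electronic energy between the reactant and the product, each at its lowest located minimum at B3LYP/def2-SVP//B3LYP-D3(BJ)/def2-SVP in the gas phase. At B3LYP-D3(BJ)/def2-SVP, in electronic energy, the D3(BJ) dispersion term moves the barrier, counted from the reactant at its lowest located minimum, by 0.7 kcal/mol: the two values count as about the same.

The last level changes both the functional and the basis set, on those same structures. Here the hydrogen move comes out with a 14.9 kcal/mol barrier in electronic energy above the reactant at its lowest located minimum at M06-2X/6-31G(d)//B3LYP-D3(BJ)/def2-SVP in the gas phase. The step as a whole shows a reaction energy that comes to -26.1 kcal/mol in electronic energy between the reactant and the product, each at its lowest located minimum at M06-2X/6-31G(d)//B3LYP-D3(BJ)/def2-SVP in the gas phase. Set against B3LYP-D3(BJ)/def2-SVP, M06-2X/6-31G(d)//B3LYP-D3(BJ)/def2-SVP raises the barrier, counted from the reactant at its lowest located minimum, by 3.0 kcal/mol; both barriers are in electronic energy in the gas phase.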